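To the forecaster the drawn structures were open, along with the bonds that change, the level and the medium; to the forecaster no number of the calculation was open. The barrier, the distances and the look of the transition state were matters for it to infer. The reaction as drawn is `O=[C:9]=[C:6](F)F.CC(C)(C)[C:3]#[CH:7]>>CC(C)(C)[C:3]1=[CH:7][C:6](F)(F)[C:9]1=O`. The step drawn here, read from left to right, is a [2+2] cycloaddition of a ketene with an alkyne to a cyclobutenone. Partner A is `O=[C:9]=[C:6](F)F`, which bears C6 and C9, and partner B is `[CH:7]#[C:3]C(C)(C)C`, which bears C3 and C7.

In partner A, C9 carries the oxygen and is doubly bonded to C6, which bears the two fluorines. In partner B, C3 bears the tert-butyl group and is triply bonded to C7, which carries one hydrogen. Two bonds form, C6-C7 and C9-C3. The drawn product contains a four-membered ring.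

The forecaster reasoned that C9 would be a very electrophilic carbon. It expected C9-C3 to be well advanced at the transition state, and it expected C6-C7 to stay long and weakly formed. The forecaster argued that the second bond would close only as partner A bent. The forecaster guessed a distance for each of the two forming bonds, with C9-C3 the shorter. The forecaster pictured one bond advanced and the other scarcely begun, and it concluded that the transition state would be central.

For the barrier, the two fluorines on C6 should make partner A electron-poor and should lower the climb. The forecaster thought the tert-butyl group would push electron density into the triple bond and help partner B act as the nucleophile. It expected some cost from that same group as C3 approached, and it expected the fluorines to hinder the second closure somewhat. The forecaster judged an alkyne to be a poorer partner for this kind of addition than an alkene. The forecaster assumed a large entropy penalty for joining two molecules, and it reasoned its way from there to a value for the free-energy barrier.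

The geometry comes first. The transition state has a single imaginary frequency of 264i cm-1. The optimised structure holds C9-C3 at 1.94 Å at the transition state. The forecast of 1.85 Å for C9-C3 came out 0.09 Å too short, which counts as a hit. The same structure also holds C6-C7 at 2.71 Å. The forecast of 2.45 Å for C6-C7 came out 0.26 Å too short. The product has C9-C3 at 1.50 Å at the product end of the path and C6-C7 at 1.51 Å.

Bond orders give the next view of the same structure. By bond order is meant the Wiberg bond order in the IAO basis, by charge the IAO charge, at B3LYP-D3(BJ)/def2-SVP. The transition state carries a C9-C3 bond order of 0.35 at the transition state and a C6-C7 bond order of 0.09. The two drawn multiple bonds stand at a C6-C9 bond order of 1.47 and a C3-C7 bond order of 2.44. C9-C3 has covered 34% of the way to its product bond order, and C6-C7 has covered 9% of the way to its product bond order. The two forming bonds have made 22% of their change in bond order on average. The blind forecast that the transition state would be central does not hold: the transition state is early. The calculation also assigns a synchronicity of 0.43 at the transition state. The path runs in one stage.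

Now the frontier orbitals, where the gap from the HOMO of partner B to the LUMO of partner A at B3LYP-D3(BJ)/def2-SVP, 4.5 eV, is smaller than the gap from the HOMO of partner A to the LUMO of partner B at B3LYP-D3(BJ)/def2-SVP, 7.9 eV. Partner B has given up 0.25 e of charge at the transition state, and partner A has taken up 0.25 e of charge at the transition state.

The energies remain. For these, the level is ωB97M-V/def2-TZVP//B3LYP-D3(BJ)/def2-SVP in the gas phase and the energies are given in free energy (harmonic, 1 atm), unless something else is named; a barrier is counted from the separated molecules. The electronic distortion energy of partner A at B3LYP-D3(BJ)/def2-SVP in the gas phase, 16.7 kcal/mol, is larger than that of partner B, 3.3 kcal/mol. The calculation then gives an electronic interaction energy of -18.5 kcal/mol between the two distorted partners at the transition state at B3LYP-D3(BJ)/def2-SVP in the gas phase. The step as a whole has a -58.2 kcal/mol reaction energy in free energy (harmonic, 1 atm) between the separate, relaxed molecules of the two sides at ωB97M-V/def2-TZVP//B3LYP-D3(BJ)/def2-SVP in the gas phase. The climb to the transition state is a barrier in free energy (harmonic, 1 atm) above the separated molecules at ωB97M-V/def2-TZVP//B3LYP-D3(BJ)/def2-SVP in the gas phase that comes to 18.1 kcal/mol. The blind forecast of 31.0 kcal/mol for the barrier in free energy (harmonic, 1 atm) above the separated molecules at ωB97M-V/def2-TZVP//B3LYP-D3(BJ)/def2-SVP in the gas phase came out 12.9 kcal/mol too high.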